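`CN1[CH2:7][CH:3]=[C:1](c2ccc([N+](=O)[O-])cc2)[CH2:9]1`

A: Two bonds have to break, H7-C7 and C9-H9, and one has to form, H7-H9. The hydrogens start on different carbons: H7 sits on C7 and H9 sits on C9, and both of these carbons are joined to the nitrogen that carries the methyl group.

B: What happens to the rest of the ring in `CN1[CH2:7][CH:3]=[C:1](c2ccc([N+](=O)[O-])cc2)[CH2:9]1`?

A: The ring holds the nitrogen, C7, C3, C1 and C9, and the nitrophenyl group stands on C1. C7-C3 rises to a double bond, C1-C9 rises to a double bond, and C3-C1 drops to a single bond. The product is `Cn1ccc(-c2ccc([N+](=O)[O-])cc2)c1`, and dihydrogen leaves beside it.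

A: The step drawn here, read from left to right, is a loss of dihydrogen from a five-membered ring (a 1,4-elimination across the ring).

B: Where do the structures come from?

A: The saddle point and the minima on both sides were optimised at B3LYP-D3(BJ)/def2-SVP. Every other level here is a single point on those same geometries.

B: What is open, then? How high is the barrier at that level, how high is it at each of the others, and what does the reaction energy come to at each?

A: What follows is electronic energy at B3LYP-D3(BJ)/def2-SVP in the gas phase wherever nothing else is named, with each barrier counted from the reactant at its lowest located minimum.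

B: Start with the barrier. What does each level give?

A: Keeping the structures of the saddle point and of the minima on both sides as B3LYP-D3(BJ)/def2-SVP gave them, the barrier in electronic energy above the reactant at its lowest located minimum in the gas phase is 45.4 kcal/mol at B3LYP-D3(BJ)/def2-SVP, 46.2 kcal/mol at B3LYP-D3(BJ)/def2-TZVP, 48.8 kcal/mol at M06-2X/6-311+G(d,p), 48.5 kcal/mol at M06-2X/def2-TZVP, 44.7 kcal/mol at PBE0-D3(BJ)/def2-TZVP and 49.3 kcal/mol at ωB97X-D/6-311+G(d,p).

B: Now the two sides of the step. What lies between the reactant and the products at those same levels?

A: The step comes out with a 3.4 kcal/mol reaction energy in electronic energy between the separate, relaxed molecules of the two sides at B3LYP-D3(BJ)/def2-SVP in the gas phase, and next stands a 2.2 kcal/mol reaction energy in electronic energy between the separate, relaxed molecules of the two sides at B3LYP-D3(BJ)/def2-TZVP//B3LYP-D3(BJ)/def2-SVP in the gas phase.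

B: And the remaining levels?

A: Next come a 4.5 kcal/mol reaction energy in electronic energy between the separate, relaxed molecules of the two sides at M06-2X/6-311+G(d,p)//B3LYP-D3(BJ)/def2-SVP in the gas phase and a 3.1 kcal/mol reaction energy in electronic energy between the separate, relaxed molecules of the two sides at M06-2X/def2-TZVP//B3LYP-D3(BJ)/def2-SVP in the gas phase. The last two are a 5.8 kcal/mol reaction energy in electronic energy between the separate, relaxed molecules of the two sides at PBE0-D3(BJ)/def2-TZVP//B3LYP-D3(BJ)/def2-SVP in the gas phase and a 6.8 kcal/mol reaction energy in electronic energy between the separate, relaxed molecules of the two sides at ωB97X-D/6-311+G(d,p)//B3LYP-D3(BJ)/def2-SVP in the gas phase.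

B: Back to the barrier. How far does each level stand from the one that gave the geometries, taken in the same order?

A: Set against B3LYP-D3(BJ)/def2-SVP, B3LYP-D3(BJ)/def2-TZVP//B3LYP-D3(BJ)/def2-SVP moves the barrier, counted from the reactant at its lowest located minimum, by 0.8 kcal/mol, which counts as about the same, both in electronic energy in the gas phase.

B: The next pair?

A: Set against B3LYP-D3(BJ)/def2-SVP, M06-2X/6-311+G(d,p)//B3LYP-D3(BJ)/def2-SVP raises the barrier, counted from the reactant at its lowest located minimum, by 3.4 kcal/mol, both in electronic energy in the gas phase. Set against B3LYP-D3(BJ)/def2-SVP, M06-2X/def2-TZVP//B3LYP-D3(BJ)/def2-SVP raises the barrier, counted from the reactant at its lowest located minimum, by 3.2 kcal/mol, both in electronic energy in the gas phase.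

B: And the last two?

A: Set against B3LYP-D3(BJ)/def2-SVP, PBE0-D3(BJ)/def2-TZVP//B3LYP-D3(BJ)/def2-SVP moves the barrier, counted from the reactant at its lowest located minimum, by 0.7 kcal/mol, which counts as about the same, both in electronic energy in the gas phase. Set against B3LYP-D3(BJ)/def2-SVP, ωB97X-D/6-311+G(d,p)//B3LYP-D3(BJ)/def2-SVP raises the barrier, counted from the reactant at its lowest located minimum, by 3.9 kcal/mol, both in electronic energy in the gas phase.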